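`C([N:3]=[O:9])[CH:1]([OH:5])[CH3:7]`

Study notes, one step, read off the drawing. C1 is the busy carbon: it carries the methyl carbon C7, the hydroxyl oxygen O5 with its hydrogen H5, and a methylene group. That methylene group links C1 to the nitroso nitrogen N3, and N3 is double-bonded to O9. So the hydroxyl group and the methyl group sit on the same carbon, and the nitroso group sits one carbon away. The reaction as drawn is `C([N:3]=[O:9])[CH:1]([OH:5])[CH3:7]>>C([N:3]([OH:9])[CH3:7])[CH:1]=[O:5]`.

On the right-hand side, C7 sits on N3, the former H5 sits on O9, and C1 is an aldehyde carbon with O5 double-bonded to it. N3 now carries C7, O9 and the methylene group. Two moving parts, then: H5 goes from O5 to O9, and C7 goes from C1 to N3. C7-N3 forms and O9-H5 forms, so two bonds form. C7-C1 breaks and O5-H5 breaks, so two bonds break. C1-O5 rises to a double bond and N3-O9 drops to a single bond. Going round these changing bonds gives C1, O5, H5, O9, N3, C7 and back to C1, so the reacting atoms form a ring of six atoms at the transition state.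

From these structures alone, the forecaster reasoned that the step would couple a hard move and an easy one. It reasoned that the methyl shift across the bridge would be hard, with poor orbital overlap. It expected the hydrogen transfer from O5 to O9 to be easy. The forecaster reasoned that departure of H5 would let O5 push into C1. The forecaster reasoned that arrival of H5 on O9 would make N3 a better acceptor for the methyl group. It judged that this help would lower the barrier of the methyl shift only modestly. It expected O5-H5 to stretch first and O9-H5 to close shortly afterwards. The methyl group was expected to move only then. The forecaster expected one saddle dominated by the bridging methyl group. That saddle should sit centrally along the path. The path should run in two recognizable stages through it.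

Now the path itself, from the reactant end. Two conventions go down first, for my own later reading. Barriers are counted from the minimum at the reactant end of the path; unless something else is named they are given in electronic energy, in the gas phase, at B3LYP-D3(BJ)/def2-SVP. Charges are IAO charges and bond orders are Wiberg bond orders in the IAO basis.

Four bonds to watch all the way: two contacts that have to close and two bonds that have to open. Near the start of the stretch, I note where each one stands. 4% into the stretch of the path in which the bonds change, the electronic energy at B3LYP-D3(BJ)/def2-SVP in the gas phase stands at 28.8 kcal/mol above the minimum at the reactant end of the path; C7-N3 is 2.35 Å long (bond order 0.05), O9-H5 is 1.85 Å long (0.07), C7-C1 is 1.79 Å long (0.90), O5-H5 is 0.98 Å long (0.79).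

Next I want the top of the climb. Where does the saddle lie on this stretch? The transition state comes at 39% of the stretch of the path in which the bonds change. And what lengths and bond orders belong to the four bonds at that spot? 39% into the stretch of the path in which the bonds change, the electronic energy at B3LYP-D3(BJ)/def2-SVP in the gas phase stands at 58.4 kcal/mol above the minimum at the reactant end of the path; C7-N3 is 2.07 Å long (bond order 0.45), O9-H5 is 1.71 Å long (0.14), C7-C1 is 2.24 Å long (0.36), O5-H5 is 1.01 Å long (0.72).

How high is it? The climb to that spot comes out as a barrier in electronic energy above the minimum at the reactant end of the path at B3LYP-D3(BJ)/def2-SVP in the gas phase that comes to 58.4 kcal/mol. Beside it stands a barrier in electronic energy above the minimum at the reactant end of the path at ωB97M-V/def2-TZVP//B3LYP-D3(BJ)/def2-SVP in the gas phase that comes to 65.6 kcal/mol. On the height of the saddle, the blind forecast of 60.0 kcal/mol for the barrier in electronic energy above the minimum at the reactant end of the path at B3LYP-D3(BJ)/def2-SVP in the gas phase lies 1.6 kcal/mol over the calculated value and counts as a hit. The blind forecast that the transition state would be central does not hold: judged by how far the bond changes have come, the transition state is early.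

Now the sequence. Do the two bonds at H5 change one after the other? O5-H5 is half changed at 79% of the stretch of the path in which the bonds change, and O9-H5 is half changed at 78% of that stretch. The blind forecast that O5-H5 would change before O9-H5 along the path does not hold: along the path O9-H5 and O5-H5 change together.

And the two bonds at C7, what are their midpoints on the same scale? C7-C1 is half changed at 32% of the stretch of the path in which the bonds change, and C7-N3 is half changed at 43% of that stretch. How do the bonds at C7 stand against the bonds at H5? Along the path O5-H5 lags behind C7-C1. Likewise, along the path O9-H5 lags behind C7-N3. The blind forecast that the methyl group would move only after the hydrogen transfer does not hold. The blind forecast that the path would run in two stages does not hold: along the path the bonds change in one stage.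

The last spot to look at is the far edge of the stretch, where the same four bonds get one more reading. 100% into the stretch of the path in which the bonds change, the electronic energy at B3LYP-D3(BJ)/def2-SVP in the gas phase stands at 3.8 kcal/mol above the minimum at the reactant end of the path; C7-N3 is 1.48 Å long (bond order 1.00), O9-H5 is 0.99 Å long (0.76), C7-C1 is 2.59 Å long (0.01), O5-H5 is 1.68 Å long (0.11). The point at 100% of that stretch is not the path's end: its energy stands 11.5 kcal/mol above the minimum at the product end of the path. The whole step has a -7.7 kcal/mol reaction energy in electronic energy between the minima at the two ends of the path at B3LYP-D3(BJ)/def2-SVP in the gas phase.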